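A: Begin with the ring of atoms in which the bonds change, and with the reaction that makes it: `CC(C)O[C:4]#[C:7][CH2:1][O:3][CH:6]=[CH2:2]>>CC(C)O[C:4]([CH2:2][CH:6]=[O:3])=[C:7]=[CH2:1]`. At the saddle point the reacting atoms form a ring of six: C2, C6, O3, C1, C7 and C4.

B: How are those six atoms joined in the reactant?

A: As an open chain. C2 is the methylene end of the vinyl group and is doubly bonded to C6. C6 is joined to O3, O3 to the methylene carbon C1, C1 to the alkyne carbon C7, and C7 is triply bonded to C4. C4 carries the isopropoxy group, and that group keeps its oxygen on C4 in the product.

B: So the two ends of the chain are C2 and C4. What joins them?

A: A new bond: C2-C4 forms. It is the one bond that forms, and O3-C1 is the one that breaks.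

B: What becomes of the vinyl end?

A: C6-O3 rises to a double bond, which makes C6 the carbon of an aldehyde. C2-C6 drops to a single bond, so C2 is a methylene joined to C4 and to the aldehyde carbon.

B: And the alkyne?

A: C1-C7 rises to a double bond, and C7-C4 drops to a double bond. C1, C7 and C4 are then an allene, with C7 in the middle.

B: Draw the product for me.

A: It is `[CH2:1]=[C:7]=[C:4]([CH2:2][CH:6]=[O:3])OC(C)C`. C1 is the terminal methylene of the allene, and C4 carries the isopropoxy group and the chain of C2, C6 and O3.

B: So the oxygen that lost C1 is the aldehyde oxygen, still on C6.

A: Yes, and no bond outside these six atoms changes.

B: Each number in a solvent rests on single points at the gas-phase geometries, in electronic energy at B3LYP-D3(BJ)/def2-SVP, and is set against the gas phase; the barrier is counted from the minimum at the reactant end of the path; up to 0.5 kcal/mol counts as about the same.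

A: The calculation gives this step a barrier of 24.2 kcal/mol in the gas phase.

B: In the conductor-like model acetonitrile leaves the barrier unchanged to the tenth of a kcal/mol and toluene leaves it unchanged to the tenth of a kcal/mol: both count as about the same as in the gas phase.

A: In SMD acetonitrile lowers the barrier by 0.4 kcal/mol and toluene lowers it by 0.4 kcal/mol: both count as about the same as in the gas phase.

B: For each solvent the two continuum models, the conductor-like one and SMD, give barriers within 0.5 kcal/mol of each other.

A: Charges are IAO charges.

B: The labelled atoms as drawn are C2 and C6 of the vinyl group, the ether oxygen O3, the methylene carbon C1 and the alkyne carbons C7 and C4; at them C2-C4 forms, O3-C1 breaks, C6-O3 and C1-C7 rise to double bonds, C2-C6 drops to a single bond and C7-C4 drops to a double bond.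

A: The labelled atoms bear 0.21 e more charge, whatever its sign, at the transition state than at the reactant end of the path.

B: Of every 100 steps computed alike whose labelled atoms bear over 0.10 e more charge, signs aside, at the transition state, acetonitrile in the conductor-like model lowers the barrier in 64, leaves it about the same in 21 and raises it in 15: this step is one of the 21 with about the same barrier; in SMD acetonitrile leaves this step's barrier about the same.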